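What happens when the ring `[cH:10]1[cH:5][n:3][n:6][cH:11][n:8]1` meets `[CH2:7]=[CH:9]C(=O)C(C)C`, and how high is the pass between them?

Let us begin with the drawing. The ring of `[cH:10]1[cH:5][n:3][n:6][cH:11][n:8]1` has six atoms. Inside it, C11 sits between two nitrogens, N6 and N8, while C5 has one nitrogen neighbour, N3, and C10 on its other side. In the partner, C9 carries the isopropyl ketone group and C7 is a plain methylene end. The reacting atoms pair off across the two molecules: C5-C9 forms and C11-C7 forms. The ring has to reorganise as well. N3-N6 rises to a double bond, and so does C10-N8. C5-N3, N6-C11, C10-C5 and C11-N8 each drop to a single bond, as does C9-C7. The product is `CC(C)C(=O)[C@H:9]1[CH2:7][C@@H:11]2[N:8]=[CH:10][C@H:5]1[N:3]=[N:6]2`. In it, C5 and C11 are the two bridgehead atoms, linked through C9 and C7, through N3 and N6, and through C10 and N8.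

What might one predict from the structures alone? The forecaster reasoned that this ring would want an electron-rich partner. The forecaster judged the alkene of the ketone to be electron-poor, so the barrier should suffer from a poor match. The forecaster argued that C11 would be the most electrophilic carbon of the ring because two nitrogens flank it, which is probably mistaken, as nucleophiles usually attack this ring at C10. It also mistook C7 for the nucleophilic end of the alkene and C9 for the electrophilic end, though in an enone the β carbon, here C7, is the electrophilic one. On those premises, C11-C7 should develop first, and C5-C9 should close later. Because the partners were mismatched, the transition state should sit midway between reactants and product. Both new bonds were expected to form through a single transition state, with no zwitterion on the way.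

Now to the calculation. What follows is electronic energy at B3LYP-D3(BJ)/def2-SVP in the gas phase wherever nothing else is named, with each barrier counted from the complex of the two partners. The bond orders are of Wiberg's kind, in the IAO basis and the charges are IAO charges.

Where does the transition state lie? The transition state lies at 54% of the stretch of the path in which the bonds change. At that summit, the two partners are joined through two contacts, and these are what to inspect: 54% into the stretch of the path in which the bonds change, the electronic energy at B3LYP-D3(BJ)/def2-SVP in the gas phase stands at 21.2 kcal/mol above the complex of the two partners; C5-C9 is 2.19 Å long (bond order 0.36), C11-C7 is 2.04 Å long (0.45). The summit amounts to a barrier in electronic energy above the complex of the two partners at B3LYP-D3(BJ)/def2-SVP in the gas phase that comes to 21.2 kcal/mol. Beside it stands a barrier in electronic energy above the complex of the two partners at ωB97M-V/def2-TZVP//B3LYP-D3(BJ)/def2-SVP in the gas phase that comes to 22.9 kcal/mol. The blind forecast of 27.0 kcal/mol for the barrier in electronic energy above the complex of the two partners at B3LYP-D3(BJ)/def2-SVP in the gas phase was 5.8 kcal/mol too high. On the placing of the saddle point, the blind forecast that the transition state would be central holds: judged by how far the bond changes have come, the transition state is central.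

Do the two new bonds change together or one after the other? C11-C7 is half changed at 55% of the stretch of the path in which the bonds change, and C5-C9 is half changed at 62% of that stretch. The blind forecast that C11-C7 would change before C5-C9 along the path has the numbers leaning in its favour: they put C11-C7 ahead, though not by enough on every measure for a firm call.

Near the product end of that stretch, the same two contacts deserve a second look: 95% into the stretch of the path in which the bonds change, the electronic energy at B3LYP-D3(BJ)/def2-SVP in the gas phase stands at 0.4 kcal/mol above the complex of the two partners; C5-C9 is 1.77 Å long (bond order 0.81), C11-C7 is 1.62 Å long (0.90). As for the profile as a whole, the blind forecast that the path would run in one stage holds: the path has a single stage.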